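`C[C@H:4]1[CH:5]=[C:6](c2ccncc2)[O:3]1>>C/[CH:4]=[CH:5]/[C:6](c1ccncc1)=[O:3]`

`CN(C)C(=O)[C:6]1=[CH:5][C@@H:4](C)[O:3]1>>CN(C)C(=O)[C:6](/[CH:5]=[CH:4]/C)=[O:3]`

The two reactions shown share their class: either one, taken from left to right as drawn, is a four-electron ring opening of a 2H-oxete.

Both the 4-pyridyl member and the dimethylcarbamoyl member start from the same four-membered ring, with one oxygen, one carbon-carbon double bond and a methyl group on the saturated carbon. On the left-hand side the ring runs O3, C4, C5, C6 and back to O3, with the double bond between C5 and C6. On the right-hand side of each reaction stands an open chain with a ketone at C6. O3-C4 breaks, and the ring is gone with it. C6-C5 drops to a single bond. C5-C4 rises to a double bond. O3-C6 rises to a double bond, so the ring oxygen ends up as the ketone oxygen.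

The one group that is changed sits on C6. In the 4-pyridyl member it is a pyridine ring, joined through the carbon opposite its nitrogen. In the dimethylcarbamoyl member it is a carbonyl carbon bearing a dimethylamino group. On both sides that group stands directly on C6, an atom whose bonds change. On the left-hand side C4 lies across the ring from C6, and on the right-hand side C5 separates them.

One definition serves both members: right-hand side less left-hand side, taken between the reactant and the product, each at its lowest located minimum; gas phase and electronic energy are common to the four reaction energies; the same structures, those optimised at B3LYP-D3(BJ)/def2-SVP, are used at both levels; two reaction energies within 1.0 kcal/mol of each other are too close to call; otherwise the more negative one is named as the lower.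

At B3LYP-D3(BJ)/def2-SVP the 4-pyridyl member shows a reaction energy of -25.6 kcal/mol, the dimethylcarbamoyl member one of -27.5 kcal/mol: a difference of 1.9 kcal/mol, and the dimethylcarbamoyl member lies lower.

At B3LYP-D3(BJ)/def2-TZVP the reaction energy of the 4-pyridyl member is -25.9 kcal/mol and that of the dimethylcarbamoyl member -28.5 kcal/mol; the difference comes to 2.6 kcal/mol, and the lower value belongs to the dimethylcarbamoyl member.

The difference, the dimethylcarbamoyl member's reaction energy less the 4-pyridyl member's, is what a formal exchange would cost or give: the dimethylcarbamoyl member's reaction forwards together with the 4-pyridyl member's backwards.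

As the level changes, the 4-pyridyl member's reaction energy shifts by -0.3 kcal/mol, the dimethylcarbamoyl member's by -1.0 kcal/mol; with its sign, the difference is -1.9 kcal/mol before and -2.6 kcal/mol after the change, 0.7 kcal/mol apart.

From 264 reactions of this class 368 pairs were formed and counted: this change of level shifts a reaction energy by 0.9 kcal/mol and the difference within a pair by 0.6 kcal/mol, median sizes; in eight pairs out of ten the difference changes by at most 1.2 kcal/mol; a lower member is named at B3LYP-D3(BJ)/def2-SVP in 303 pairs; at B3LYP-D3(BJ)/def2-TZVP that member stays lower in 286, gives way in none, and the call is too close in 17; this pair was itself counted.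

On a further pair from this class, take the difference at B3LYP-D3(BJ)/def2-TZVP to be its value at B3LYP-D3(BJ)/def2-SVP: within 1.2 kcal/mol of that value eight times out of ten; the ranking is kept in 286 of 303 ranked pairs; single reaction energies are shifted more, but less than twice as much: 0.9 kcal/mol against 0.6 kcal/mol in the median; the accuracy of either level is not what these counts test.

The rule, applied to this pair, misses by 0.7 kcal/mol, within the 1.2 kcal/mol allowed; and the dimethylcarbamoyl member keeps the lower reaction energy from B3LYP-D3(BJ)/def2-SVP to B3LYP-D3(BJ)/def2-TZVP.

How often such an estimate holds was counted on some computed cases of the class; for further cases it may hold less often.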